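`CO[CH2:1][C@H:4](C)[O:9][C:2](SC)=[S:8]>>CO/[CH:1]=[CH:4]/C.CS[C:2](=[O:9])[SH:8]`

`CS[C:2](=[S:8])[O:9][C@@H:4](C)[CH2:1]C#N>>CS[C:2]([SH:8])=[O:9].C/[CH:4]=[CH:1]/C#N`

Each of the two reactions drawn here, read from left to right, is a Chugaev elimination.

What stays the same in the methoxymethyl member and the cyanomethyl member is the working end of the molecule: the methyl xanthate of a secondary alcohol. In each, O9 joins the carbinol carbon C4, which also carries a methyl group, to the thiocarbonyl carbon C2. C2 holds the thione sulfur S8 and a methylthio group. Next to C4 stands a methylene carbon, C1, and H1 is one of its hydrogens. H1, S8, C2, O9, C4 and C1 form a ring of six atoms at the transition state. The bond H1-S8 forms, while H1-C1 and C4-O9 break. C1-C4 rises to a double bond, O9-C2 rises to a double bond, and C2-S8 drops to a single bond.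

The one group that is changed hangs on C4: methoxymethyl in one member, cyanomethyl in the other. The methylene of that group is C1, so the methoxy oxygen or the cyano carbon is bonded straight to the atom that gives up H1.

Each member gives the same dithiocarbonate, a thiol with the former H1 on S8. The other product is a trans alkene with its double bond between C1 and C4: an enol ether from the methoxymethyl member and crotononitrile from the cyanomethyl member.

The two barriers have the same kind of zero: the reactant at its lowest located minimum; gaps of 1.0 kcal/mol or less are left uncalled; one set of geometries, from B3LYP-D3(BJ)/def2-SVP, serves both levels; electronic energy and the gas phase apply to every barrier here. The methoxymethyl member's barrier stands at 35.4 kcal/mol and the cyanomethyl member's at 36.0 kcal/mol at B3LYP-D3(BJ)/def2-SVP: 0.6 kcal/mol apart, and so too close to call. At B3LYP-D3(BJ)/def2-TZVP the calculation gives 33.5 kcal/mol for the methoxymethyl member and 34.6 kcal/mol for the cyanomethyl member, a gap of 1.1 kcal/mol with the methoxymethyl member as the lower. The change from B3LYP-D3(BJ)/def2-SVP to B3LYP-D3(BJ)/def2-TZVP moves the methoxymethyl member's barrier by -1.9 kcal/mol and the cyanomethyl member's by -1.4 kcal/mol; with its sign, as the cyanomethyl member's barrier less the methoxymethyl member's, the gap reads +0.6 kcal/mol and then +1.1 kcal/mol: a move of 0.5 kcal/mol. For the 75 pairs counted in this class, which 92 reactions make up, the median size of a barrier's move is 1.8 kcal/mol, that of a gap's move 0.6 kcal/mol; 1.1 kcal/mol or less is the move of eight gaps in ten; 56 of the pairs have a gap that is called at B3LYP-D3(BJ)/def2-SVP: at B3LYP-D3(BJ)/def2-TZVP the order is kept in 43 of these, turned round in none and too close to call in 13; the count takes in this pair too. Turning to a further pair of the class, the gap at B3LYP-D3(BJ)/def2-SVP stands for the gap at B3LYP-D3(BJ)/def2-TZVP, give or take 1.1 kcal/mol in eight cases of ten; the barriers themselves move at least twice as far: 1.8 kcal/mol in the median against 0.6 kcal/mol; these numbers are on the change of level alone, not on how true either level is. Worked on this pair: a move of 0.5 kcal/mol, within the allowance of 1.1 kcal/mol; at B3LYP-D3(BJ)/def2-SVP the two are too close to call; at B3LYP-D3(BJ)/def2-TZVP the methoxymethyl member has the lower barrier.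

How often such an estimate holds was counted on some computed cases of the class; for further cases it may hold less often.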